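How high is the barrier of the step `O=c1o[cH:7][cH:5][cH:8][c:2]1F.c1coc([C:1]#[CH:6])n1>>O=C1O[C@@H:7]2[CH:5]=[CH:8][C@@:2]1(F)[CH:6]=[C:1]2c1ncco1`, given that one saddle point can be quoted as several numbers? Fluorine sits on C2, beside the carbonyl carbon of the ring, and the ring oxygen sits on C7. On the alkyne, C1 carries the oxazole ring and C6 carries hydrogen. Two bonds form, C2-C6 and C7-C1. As drawn, from left to right, this step is a Diels-Alder reaction of a 2-pyrone with an alkyne.

The forecaster reasoned that the partly delocalised pyrone ring would be a weak diene. It reasoned that distorting this ring for the transition state would cost more than for an open diene. Fluorine on C2 was expected to lower the reactivity of the ring mildly, and the oxazole ring on C1 was expected to activate the alkyne slightly. From the structures one would therefore expect a barrier somewhat above that of a simple diene with an activated alkyne. The forecaster expected a clearly downhill reaction that would fall short of a dramatically exothermic one. It reasoned that lost delocalisation and the bridged skeleton would offset the gain from the new bonds.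

For the numbers, barriers are counted from the separated molecules; unless something else is named they are given in electronic energy, in the gas phase, at ωB97M-V/def2-TZVP//B3LYP-D3(BJ)/def2-SVP. The calculation gives a 17.1 kcal/mol barrier in electronic energy above the separated molecules at ωB97M-V/def2-TZVP//B3LYP-D3(BJ)/def2-SVP in the gas phase. On the height of the climb, the blind forecast of 26.0 kcal/mol for the barrier in electronic energy above the separated molecules at ωB97M-V/def2-TZVP//B3LYP-D3(BJ)/def2-SVP in the gas phase came out 8.9 kcal/mol too high.

Zero-point energy is the vibrational energy that a molecule retains even in its lowest state. With this term the step shows a 17.9 kcal/mol barrier in electronic energy with zero-point energy above the separated molecules at ωB97M-V/def2-TZVP//B3LYP-D3(BJ)/def2-SVP in the gas phase. Next comes a 17.4 kcal/mol barrier in enthalpy above the separated molecules at ωB97M-V/def2-TZVP//B3LYP-D3(BJ)/def2-SVP in the gas phase. The step then carries a 30.9 kcal/mol barrier in free energy (harmonic, 1 atm) above the separated molecules at ωB97M-V/def2-TZVP//B3LYP-D3(BJ)/def2-SVP in the gas phase. A different treatment of the low modes yields a 31.7 kcal/mol barrier in free energy (low modes after Grimme, 1 atm) above the separated molecules at ωB97M-V/def2-TZVP//B3LYP-D3(BJ)/def2-SVP in the gas phase. A change of standard state leads to a 29.8 kcal/mol barrier in free energy (low modes after Grimme, 1 M) above the separated molecules at ωB97M-V/def2-TZVP//B3LYP-D3(BJ)/def2-SVP in the gas phase. The harmonic treatment at that standard state yields a 29.0 kcal/mol barrier in free energy (harmonic, 1 M) above the separated molecules at ωB97M-V/def2-TZVP//B3LYP-D3(BJ)/def2-SVP in the gas phase.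

The count can also start from the minimum at the reactant end of the path, where the two partners lie together. From there the calculation finds a 22.8 kcal/mol barrier in electronic energy above the complex of the two partners at ωB97M-V/def2-TZVP//B3LYP-D3(BJ)/def2-SVP in the gas phase. The same start carries a 25.1 kcal/mol barrier in free energy (low modes after Grimme, 1 atm) above the complex of the two partners at ωB97M-V/def2-TZVP//B3LYP-D3(BJ)/def2-SVP in the gas phase. Counted from the complex of the two partners the barrier in electronic energy at B3LYP-D3(BJ)/def2-SVP in the gas phase is 7.3 kcal/mol higher than counted from the separated molecules. Keep basis-set superposition in mind: with a double-zeta basis, partners that sit close use each other's basis functions, so the complex and the saddle point both come out a few kcal/mol too low relative to the separated molecules.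

The path ends in a reaction energy in electronic energy between the minima at the two ends of the path at ωB97M-V/def2-TZVP//B3LYP-D3(BJ)/def2-SVP in the gas phase that comes to -40.7 kcal/mol. The geometry method shows a reaction energy in electronic energy between the minima at the two ends of the path at B3LYP-D3(BJ)/def2-SVP in the gas phase that comes to -36.5 kcal/mol. The two sides show a reaction energy in electronic energy between the separate, relaxed molecules of the two sides at ωB97M-V/def2-TZVP//B3LYP-D3(BJ)/def2-SVP in the gas phase that comes to -46.3 kcal/mol. The blind forecast of -24.0 kcal/mol for the reaction energy in electronic energy between the separate, relaxed molecules of the two sides at ωB97M-V/def2-TZVP//B3LYP-D3(BJ)/def2-SVP in the gas phase came out 22.3 kcal/mol too high.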